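`COc1ccc(-[c:3]2[n:5][n:6][cH:8][n:4][n:9]2)cc1.C[C:11]#[CH:10]>>COc1ccc([C@@:3]23[N:5]=[N:6][C@@H:8]([N:4]=[N:9]2)[CH:10]=[C:11]3C)cc1`

`COc1ccc(-[c:3]2[n:5][n:6][cH:8][n:4][n:9]2)cc1.CO[C:11]#[CH:10]>>COc1ccc([C@@:3]23[N:5]=[N:6][C@@H:8]([N:4]=[N:9]2)[CH:10]=[C:11]3OC)cc1`

The two reactions shown share their class: either one, taken from left to right as drawn, is a Diels-Alder reaction of an azine with an alkyne.

The methyl member carries a methyl group on C11 where the methoxy member carries a methoxy group, bonded through its oxygen atom. On the left-hand side of each reaction stand two separate molecules, an azine and a terminal alkyne. The azine is a six-membered ring of four nitrogen atoms and two carbon atoms, with a para-methoxyphenyl group on one ring carbon and a hydrogen atom on the other. Its ring runs C3, N5, N6, C8, N4, N9, with the aryl group on C3 and the hydrogen atom on C8. In the alkyne, C10 bears hydrogen and C11 bears the varied group. On the right-hand side stands one bicyclic molecule, with C3 and C8 as its bridgeheads, each joined to three bridges of two atoms. C3-C11 and C8-C10 are the two new bonds, and no bond between two atoms is gone. C11-C10 is a triple bond on the left-hand side and a double bond on the right-hand side. C3-N5, C3-N9, N4-C8 and N6-C8 each drop to a single bond, while N5-N6 and N9-N4 each rise to a double bond. On both sides the varied group stands on C11, an atom whose bonds change: on the right-hand side it is one end of the new bond C3-C11, and it is next to C10, one end of the new bond C8-C10.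

The four numbers rest on the structures optimised in the gas phase; for both members the reaction energy is taken between the separate, relaxed molecules of the two sides, right-hand side less left-hand side; two reaction energies within 1.0 kcal/mol of each other are too close to call; otherwise the more negative one is named as the lower; the four reaction energies are electronic energies, computed at B3LYP-D3(BJ)/def2-SVP.

In the gas phase, -33.7 kcal/mol is computed as the reaction energy of the methyl member, -41.7 kcal/mol as that of the methoxy member: the methoxy member is lower in reaction energy by 8.0 kcal/mol.

In a conductor-like polarizable continuum model of toluene the methyl member shows a reaction energy of -31.9 kcal/mol, the methoxy member one of -40.2 kcal/mol: a difference of 8.3 kcal/mol, and the methoxy member lies lower.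

Run the methoxy member's reaction forwards and the methyl member's backwards, on paper: the energy of that exchange is the methoxy member's reaction energy less the methyl member's.

Putting the conductor-like model of toluene in place of the gas phase shifts the methyl member's reaction energy by +1.8 kcal/mol and the methoxy member's by +1.5 kcal/mol; the difference reads -8.0 kcal/mol in the gas phase and -8.3 kcal/mol in the conductor-like model of toluene and so changes by 0.3 kcal/mol.

Within the class (100 counted pairs from 84 reactions), 0.2 kcal/mol is the median size of a difference's change, 1.9 kcal/mol that of a reaction energy's shift; in eight pairs out of ten the change is 0.4 kcal/mol or less; of 82 pairs with a lower member in the gas phase, that member is still the lower in the conductor-like model of toluene in 78, the other one in none, and the call is too close in 4; this pair was itself counted for the class.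

Given a further pair from this class, the difference in the conductor-like model of toluene can be put equal to the one in the gas phase, a rule that is off by 0.4 kcal/mol or less eight times out of ten; of the 82 ranked pairs the ranking survives in 78; for a single reaction energy the median shift is 1.9 kcal/mol: at least twice a difference's 0.2 kcal/mol; agreement between the two settings is counted; the accuracy of the continuum model is a separate matter.

Carried over unchanged, this pair's difference would be off by 0.3 kcal/mol, within the 0.4 kcal/mol allowed; in the gas phase as in the conductor-like model of toluene, the lower reaction energy belongs to the methoxy member.

How often such an estimate holds was counted on some computed cases of the class; for further cases it may hold less often.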